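Look at `CC(C)[C@H:1](CC#N)[C:5](=O)[CH:8]=[N+:9]=[N-:4]>>CC(C)[C@H:1](CC#N)[CH:8]=[C:5]=O.[N:9]#[N:4]`: which bonds have to be made and broken? The step drawn here, read from left to right, is a Wolff rearrangement. One bond forms, C1-C8, and two bonds break, C1-C5 and C8-N9. Two further bonds change their order: C5-C8 rises to a double bond, and N9-N4 rises to a triple bond.

What are you starting from? The reactant is an open-chain diazo ketone, with no ring anywhere in it. Take C1 to begin with. It is a stereocentre bearing a hydrogen, an isopropyl group and a cyanomethyl group, and its fourth bond runs to the carbonyl carbon C5. The cyano group stands at the end of that arm, one methylene away from C1, and carries no label. What does C5 hold? It has a double bond to oxygen and single bonds to C1 and C8. And C8? It bears one hydrogen and the diazo group, in which N9 carries the formal positive charge and N4 the formal negative charge. The two charges cancel, and the reactant is neutral overall.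

What comes out? Two neutral molecules. One is dinitrogen, made of N9 and N4, with no formal charges left. The other is a ketene: C8 now bears C1 and its hydrogen and is doubly bonded to C5, while C5 holds C8 and the oxygen alone.

Geometries from B3LYP-D3(BJ)/def2-SVP; on them electronic energies in the gas phase, barriers from the reactant at its lowest located minimum. Between B3LYP/def2-SVP and B3LYP-D3(BJ)/def2-SVP this step's barrier moves by -0.2 kcal/mol: from 43.9 kcal/mol to 43.7 kcal/mol. For that change the class's median is 0.0 kcal/mol over 97 steps computed alike; eight of ten lie between -0.7 kcal/mol and +0.8 kcal/mol; this step lies inside that span. A small median move, 0.0 kcal/mol: on a next step of this class computed alike allow for 0.8 kcal/mol around the barrier at B3LYP/def2-SVP with the median added: so near the sum came to the barrier at B3LYP-D3(BJ)/def2-SVP in eight of ten or more of these steps. This step's own sum, 43.9 kcal/mol, misses its barrier at B3LYP-D3(BJ)/def2-SVP by 0.2 kcal/mol: within the allowance. This step's barrier is better taken from ωB97M-V/def2-TZVP, which on the same geometries gives 34.1 kcal/mol.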